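What happens to the atoms in this step, and how far does its barrier depend on the way it is computed?

Start with the groups on and next to the reacting atoms in `C[C:7](=[CH2:6])[CH-:5][N+:9]#[C:1]c1cccc(Cl)c1>>C[C:7]1=[CH:5][N:9]=[C:1](c2cccc(Cl)c2)[CH2:6]1`. The step drawn here, read from left to right, is a 1,5-electrocyclisation of a C-vinyl nitrile ylide. C1 carries a phenyl ring with a chlorine meta to the point of attachment, and it is joined by a triple bond to N9, which bears the formal positive charge. N9 is joined by a single bond to C5, a carbon with one hydrogen and the formal negative charge. C5 is bonded to C7, which carries a methyl group, and C7 is joined by a double bond to C6, a methylene end. The chain of reacting atoms runs C1, N9, C5, C7, C6, and its two ends meet: the new bond C1-C6 forms. The triple bond C1-N9 becomes a double bond, C7-C6 drops to a single bond, and C5-C7 rises to a double bond. The product is a neutral five-membered ring, in which C6 is a ring methylene and C1 bears the aryl group.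

Electronic energies in the gas phase, barriers from the reactant at its lowest located minimum; both levels on geometries from B3LYP-D3(BJ)/def2-SVP. This step's barrier reads 13.0 kcal/mol at B3LYP-D3(BJ)/def2-SVP and 12.5 kcal/mol at B3LYP-D3(BJ)/def2-TZVP, a move by -0.5 kcal/mol. The moves of 145 steps computed alike in its class have the median -0.6 kcal/mol; eight of ten are found in the span from -1.0 kcal/mol to -0.4 kcal/mol: this step lies inside that span. For a next step of this class computed alike, add the class's median to its barrier at B3LYP-D3(BJ)/def2-SVP and allow 0.4 kcal/mol either way for the barrier at B3LYP-D3(BJ)/def2-TZVP: eight of ten or more of the counted steps lay inside. This step's own barriers, 13.0 kcal/mol at B3LYP-D3(BJ)/def2-SVP and 12.5 kcal/mol at B3LYP-D3(BJ)/def2-TZVP, differ by 0.5 kcal/mol; the median puts the sum at 12.4 kcal/mol, a distance of 0.1 kcal/mol: within the allowance. This step is itself among the 145 steps counted.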